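I start with what is drawn. The first molecule is `COc1ccc([C:5]#[N+:7][O-:6])cc1`. C5 hangs on a benzene ring that carries a methoxy group at the opposite position. C5 is triply bonded to N7, N7 bears a positive formal charge, and O6 sits at the end with a negative one. Three atoms in a row, then: C5, N7, O6.

The second molecule is `CS[CH:4]=[CH2:1]`. C1 is a plain methylene end. C4 carries one hydrogen and the methylthio group. Sulfur is bonded directly to C4.

Now the product, `COc1ccc([C:5]2=[N:7][O:6][C@@H:4](SC)[CH2:1]2)cc1`. I trace the ring: C5, N7, O6, C4, C1, back to C5. Five atoms. The aryl group is still on C5, the methylthio group still on C4, and C4 is now bonded to O6 as well as to sulfur. C4 has become a stereocentre.

I list the changes. C5-C1 forms. O6-C4 forms. C5-N7 drops to a double bond. C1-C4 drops to a single bond. The reacting atoms make a ring of five at the transition state.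

My questions. Do the two new bonds change in one go or one after the other? Where on the path does the transition state lie? How high is the climb?

I need conventions before I read anything. On bond orders: the bond orders are of Wiberg's kind, in the IAO basis. On energies: energies are given in electronic energy at B3LYP-D3(BJ)/def2-SVP in the gas phase, unless something else is named, and a barrier is counted from the complex of the two partners.

I walk the path from the reactant end. I stop close to the top of the climb and look at the two gaps between the partners, the carbon-carbon one and the oxygen-carbon one. In the calculation, 25% into the stretch of the path in which the bonds change, the electronic energy at B3LYP-D3(BJ)/def2-SVP in the gas phase stands at 15.2 kcal/mol above the complex of the two partners; C5-C1 is 2.23 Å long (bond order 0.26), O6-C4 is 2.53 Å long (0.15).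

Where is the top itself? By the computed path, the transition state comes at 28% of the stretch of the path in which the bonds change. Judging its character is the next thing I want settled, and judged by how far the bond changes have come, the transition state is early.

The height comes now. The climb is a barrier in electronic energy above the complex of the two partners at B3LYP-D3(BJ)/def2-SVP in the gas phase that comes to 15.3 kcal/mol. A second level on the same geometry yields a barrier in electronic energy above the complex of the two partners at ωB97M-V/def2-TZVP//B3LYP-D3(BJ)/def2-SVP in the gas phase that comes to 18.3 kcal/mol.

I move on past the top. What I want to see next is the product side of the path: how the ring looks at its carbon-carbon edge, and how it looks at the edge where O6 meets the carbon that bears sulfur. Over there, 77% into the stretch of the path in which the bonds change, the electronic energy at B3LYP-D3(BJ)/def2-SVP in the gas phase stands at 12.2 kcal/mol below the complex of the two partners; C5-C1 is 1.59 Å long (bond order 0.92), O6-C4 is 1.95 Å long (0.61).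

Is there a pause anywhere, a second stage? For the overall form, the path has a single stage.

That leaves the question of sequence for the two new bonds. I check each bond's own midpoint. For the carbon-carbon bond, C5-C1 reaches half of its change at 39% of the stretch of the path in which the bonds change. For the oxygen-carbon bond, O6-C4 reaches half of its change at 61% of that stretch. As for the sequence, along the path C5-C1 changes before O6-C4.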